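Look at the two molecules with me, and begin where the forecaster began. The forecaster pictured a hydrogen that would leave one carbon as a hydride equivalent and land on a carbonyl carbon. It reasoned that the carbonyl oxygen would close onto the carbon left behind in the same motion.

Which atoms are these? Partner A is `[H]/N=[CH:7]/N`, which bears C7 and H7, and partner B is `C[C:9](N)=[O:8]`, which bears O8 and C9. The whole step is written `C[C:9](N)=[O:8].[H]/N=[CH:7]/N>>[H]/N=[C:7](/N)[O:8][C@@H:9](C)N`. In the drawn structures C7 carries H7 and two nitrogens, while C9 carries a methyl group, an amino group and the double bond to O8. C7-H7 breaks. C9-H7 forms, and O8-C7 forms. The C9-O8 bond drops to a single bond. The reacting atoms make a ring of four atoms at the transition state.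

What did the forecaster make of that ring? The forecaster argued that a hydrogen bridging two carbons would be geometrically constrained, since the closing bond to oxygen should keep those carbons near each other. It thought that the two nitrogens on the donor carbon should make the hydrogen hydridic, and that the same nitrogens would stabilise the carbon left behind. The forecaster judged the carbonyl carbon to be a weak electrophile, because its own nitrogen should push electron density onto it. The methyl group, it thought, would deactivate that carbon a little further. From the constrained ring and the weak electrophile the forecaster inferred its value for the barrier. For the geometry it expected the hydrogen near the midpoint of its transfer. The forecaster reasoned that the breaking bond would be somewhat shorter than the forming one, because the donor carbon should stabilise the transition. It expected a central transition state.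

Now to the calculation, geometry first. How long is the bond that H7 is leaving? It starts with C7-H7 measuring 1.11 Å at the reactant end of the path, and the optimised saddle point has C7-H7 measuring 1.44 Å at the transition state. On this bond, the forecast of 1.36 Å for C7-H7 is 0.08 Å shorter than the calculated value and counts as a hit. And the bond that H7 is making? The same structure shows C9-H7 measuring 1.35 Å, on its way to C9-H7 measuring 1.11 Å at the product end of the path. The blind forecast of 1.40 Å for C9-H7 at the transition state is 0.05 Å longer than the calculated value and counts as a hit. The guess that the breaking bond would be shorter than the forming one does not hold, though: C7-H7 is the longer of the two. The remaining contact of the ring appears with O8-C7 measuring 1.89 Å, against O8-C7 measuring 1.37 Å at the product end of the path.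

How far have the bonds come? A word on the measure: the bond orders are of Wiberg's kind, in the IAO basis and the charges are IAO charges, at B3LYP-D3(BJ)/def2-SVP. Bond by bond, C7-H7 has covered 62% of the way to its product bond order at the transition state, and C9-H7 has covered 51% of the way to its product bond order. For the bond to oxygen, O8-C7 has covered 32% of the way to its product bond order. You can set these side by side, because the three forming and breaking bonds have made 49% of their change in bond order on average. As to where the saddle point lies, the blind forecast that the transition state would be central holds: the transition state is central.

What does it cost to get there? The convention comes before any energy: energies are given in electronic energy at M06-2X/def2-TZVP//B3LYP-D3(BJ)/def2-SVP in the gas phase, unless something else is named, and a barrier is counted from the separated molecules. Splitting the climb between the two molecules, you find 44.0 kcal/mol of electronic energy to distort partner A into its transition-state shape at B3LYP-D3(BJ)/def2-SVP in the gas phase. The other molecule needs 22.5 kcal/mol of electronic energy to distort partner B into its transition-state shape at B3LYP-D3(BJ)/def2-SVP in the gas phase. Between them stands an electronic interaction energy of 11.1 kcal/mol between the two distorted partners at the transition state at B3LYP-D3(BJ)/def2-SVP in the gas phase. At the level of the geometry itself the calculation yields a barrier of 77.5 kcal/mol in electronic energy above the separated molecules at B3LYP-D3(BJ)/def2-SVP in the gas phase. The refined energy comes out as a barrier of 82.0 kcal/mol in electronic energy above the separated molecules at M06-2X/def2-TZVP//B3LYP-D3(BJ)/def2-SVP in the gas phase. For the height of the climb, the blind forecast of 45.0 kcal/mol for the barrier in electronic energy above the separated molecules at M06-2X/def2-TZVP//B3LYP-D3(BJ)/def2-SVP in the gas phase lies 37.0 kcal/mol under the calculated value.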